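The reactant `N[C-:7]1[NH+]=[N:9][NH:4][CH2:8]1` is a five-membered ring. C7 carries an amino group and a formal negative charge; its ring neighbours are the methylene carbon C8 and a protonated nitrogen with a formal positive charge. That nitrogen is doubly bonded to N9, N9 is joined to N4, and N4, which bears one hydrogen, is joined to C8.

What has to change to reach the product `[H]/[N:4]=[N:9]\N[C:7](N)=[CH2:8]`? The ring is open there. C8-N4 breaks. C7-C8 rises to a double bond, so C8 becomes a terminal methylene end next to the carbon that keeps the amino group. The bond between the protonated nitrogen and N9 drops to a single bond, N9-N4 rises to a double bond, and N4 ends the chain with its hydrogen still on it. Both formal charges of the reactant are gone in the drawn product.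

How high is the saddle point for this ring opening? A convention is needed for any energy: what follows is electronic energy at B3LYP-D3(BJ)/def2-SVP in the gas phase wherever nothing else is named, with each barrier counted from the minimum at the reactant end of the path. The saddle point and the minima on both sides of it were optimised at that level, and every other level named below is a single point on those structures.

At the geometry's own level the ring opening has a barrier of 28.3 kcal/mol in electronic energy above the minimum at the reactant end of the path at B3LYP-D3(BJ)/def2-SVP in the gas phase. Where does the open chain lie against the ring? The calculation finds a reaction energy in electronic energy between the minima at the two ends of the path at B3LYP-D3(BJ)/def2-SVP in the gas phase that comes to -17.2 kcal/mol.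

What does the next level make of the same structures? It yields a barrier of 28.2 kcal/mol in electronic energy above the minimum at the reactant end of the path at M06-2X/def2-TZVP//B3LYP-D3(BJ)/def2-SVP in the gas phase. As for the difference, set against B3LYP-D3(BJ)/def2-SVP, M06-2X/def2-TZVP//B3LYP-D3(BJ)/def2-SVP moves the barrier, counted from the minimum at the reactant end of the path, by 0.1 kcal/mol, which counts as about the same, both in electronic energy in the gas phase. For the two ends of the path this level has a reaction energy in electronic energy between the minima at the two ends of the path at M06-2X/def2-TZVP//B3LYP-D3(BJ)/def2-SVP in the gas phase that comes to -19.6 kcal/mol.

And the third level? The step comes out with a barrier of 28.1 kcal/mol in electronic energy above the minimum at the reactant end of the path at ωB97M-V/def2-TZVP//B3LYP-D3(BJ)/def2-SVP in the gas phase. Between ring and chain it has a reaction energy in electronic energy between the minima at the two ends of the path at ωB97M-V/def2-TZVP//B3LYP-D3(BJ)/def2-SVP in the gas phase that comes to -19.5 kcal/mol. For the barrier, set against B3LYP-D3(BJ)/def2-SVP, ωB97M-V/def2-TZVP//B3LYP-D3(BJ)/def2-SVP moves the barrier, counted from the minimum at the reactant end of the path, by 0.2 kcal/mol, which counts as about the same, both in electronic energy in the gas phase.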